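`C[Si](C)(C)[C@H:5]1[C:2](=O)[CH:7]=[C:9]1c1ccco1>>C[Si](C)(C)/[CH:5]=[C:9](/c1ccco1)[CH:7]=[C:2]=O`

`COC[C:9]1=[CH:7][C:2](=O)[C@H:5]1[Si](C)(C)C>>COC/[C:9]([CH:7]=[C:2]=O)=[CH:5]/[Si](C)(C)C`

Each of the two reactions drawn here, read from left to right, is an electrocyclic ring opening of a cyclobutenone to a vinylketene.

The single change between the two structures is the group on C9: a furan ring, bonded through the carbon next to its ring oxygen, in the 2-furyl member, and a methylene carbon carrying a methoxy oxygen in the methoxymethyl member. Each reactant is a four-membered carbocycle holding a ketone and one ring double bond. Around this ring the atoms run C2, the carbonyl carbon; C7, which bears a hydrogen; C9; and C5, which bears a hydrogen and a trimethylsilyl group and closes back onto C2. In both reactions C2-C5 breaks, and no bond forms between atoms that were apart. C2-C7 rises to a double bond, C9-C5 rises to a double bond, and C7-C9 drops to a single bond. The changed group stands on an atom that keeps both its ring neighbours: C9 lies next to C5, one end of the breaking bond, and its own two ring bonds change order. Each product is an open chain in which C2 carries the oxygen and is doubly bonded to C7, C7 is bonded to C9, and C9, still bearing the changed group, is doubly bonded to C5, which keeps the trimethylsilyl group.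

Two barriers that lie 1.0 kcal/mol or less apart count as too close to call; both media use one set of geometries, optimised in the gas phase; the two barriers have the same kind of zero: the reactant at its lowest located minimum; every barrier below is an electronic energy at B3LYP-D3(BJ)/def2-SVP.

For the 2-furyl member the barrier in the gas phase is 22.2 kcal/mol, for the methoxymethyl member it is 21.7 kcal/mol: the two lie 0.5 kcal/mol apart, too close to call.

In a conductor-like polarizable continuum model of acetonitrile the barrier is 23.9 kcal/mol for the 2-furyl member and 22.7 kcal/mol for the methoxymethyl member; the methoxymethyl member's is the lower by 1.2 kcal/mol.

Set against the gas phase, the conductor-like model of acetonitrile moves the 2-furyl member's barrier by +1.7 kcal/mol and the methoxymethyl member's by +1.0 kcal/mol; the gap between the two, counted as the methoxymethyl member's barrier less the 2-furyl member's, changes from -0.5 kcal/mol to -1.2 kcal/mol, by 0.7 kcal/mol.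

Over 350 counted pairs, made of 307 reactions of this class, 1.4 kcal/mol is the median size of a barrier's move and 0.4 kcal/mol that of a gap's; eight of ten gaps move by 0.7 kcal/mol or less; where the gap is called in the gas phase, in 237 pairs, the order holds in the conductor-like model of acetonitrile in 213, turns in none and is too close to call in 24; this pair is one of those counted.

As for a further pair of this class, the gap in the conductor-like model of acetonitrile is estimated as the gap in the gas phase, plus or minus 0.7 kcal/mol in eight cases of ten; a barrier by itself moves by 1.4 kcal/mol in the median, at least twice as far as a gap (0.4 kcal/mol); what is counted is what the change of medium does to a pair's gap, not the error of the continuum model.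

Worked on this pair: a move of 0.7 kcal/mol, within the allowance of 0.7 kcal/mol; in the gas phase the two are too close to call; in the conductor-like model of acetonitrile the methoxymethyl member has the lower barrier.

How often such an estimate holds was counted on some computed cases of the class; for further cases it may hold less often.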